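`Cl[C:9]1=[CH:2][CH:4]=[CH:5]C1.C[CH:1]=[O:6]>>C[C@H:1]1[C@H:5]2C[C@:9](Cl)([CH:2]=[CH:4]2)[O:6]1`

`Cl[C:9]1=[CH:2][CH:4]=[CH:5]C1.FC(F)(F)[CH:1]=[O:6]>>FC(F)(F)[C@H:1]1[C@H:5]2C[C@:9](Cl)([CH:2]=[CH:4]2)[O:6]1`

Each of the two reactions drawn here, read from left to right, is a hetero-Diels-Alder reaction of a diene with a heterodienophile.

The diene is the same in both reactions: chlorocyclopentadiene, a five-membered carbon ring made of C9, C2, C4, C5 and one methylene carbon. Its double bonds are C2-C9 and C5-C4, chlorine sits on C9, and the methylene carbon links the diene ends C5 and C9. The methyl member pairs this diene with acetaldehyde, and the trifluoromethyl member pairs it with trifluoroacetaldehyde. In each aldehyde, C1 is the carbonyl carbon and O6 the carbonyl oxygen. In both members, two bonds form: C5-C1 joins one diene end to the carbonyl carbon, and C9-O6 joins the chlorine-bearing end to the oxygen. No bond breaks. As drawn, C1-O6, C2-C9 and C5-C4 each drop to a single bond, and C4-C2 rises to a double bond. The one group that is changed stands on C1: a methyl group in the methyl member, a trifluoromethyl group in the trifluoromethyl member. It sits directly on a reacting atom, the carbon that forms the new bond to C5. Each product is a bridged bicycle: C1, O6, C9, C2, C4 and C5 make up a six-membered ring, the methylene carbon bridges C5 and C9, and C4-C2 is the one double bond. Chlorine sits on the bridgehead C9, which carries O6.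

The kind of energy and the level stay the same throughout: electronic energy, at B3LYP-D3(BJ)/def2-SVP; for either member a barrier is the height above the separated molecules; one set of geometries, from the gas phase, serves both media; gaps of 1.0 kcal/mol or less are left uncalled. The members are compared by their exo transition states, and the endo ones are left out. The methyl member's barrier stands at 18.9 kcal/mol and the trifluoromethyl member's at 7.4 kcal/mol in the gas phase; the trifluoromethyl member's is the lower by 11.5 kcal/mol. In a conductor-like polarizable continuum model of toluene the barrier is 19.3 kcal/mol for the methyl member and 7.0 kcal/mol for the trifluoromethyl member; the trifluoromethyl member's is the lower by 12.3 kcal/mol. The change from the gas phase to the conductor-like model of toluene moves the methyl member's barrier by +0.4 kcal/mol and the trifluoromethyl member's by -0.4 kcal/mol; the trifluoromethyl member's barrier less the methyl member's makes a gap of -11.5 kcal/mol before the change and of -12.3 kcal/mol after, a move of 0.8 kcal/mol. Across 507 counted pairs of 515 reactions in this class, barriers move by 0.5 kcal/mol in the median, gaps by 0.3 kcal/mol, each taken without its sign; in eight of ten pairs the gap moves by 0.7 kcal/mol at most; counted over the 355 pairs whose gap is called in the gas phase: the same order in the conductor-like model of toluene in 337, the other order in none, too close to call in 18; the count holds this pair too. When a further pair of the class is taken up, the gap in the conductor-like model of toluene is usually found within 0.7 kcal/mol of the gap in the gas phase; a single barrier moves further, though by less than twice as much: 0.5 kcal/mol in the median against 0.3 kcal/mol; what is counted is how the change of medium carries through a pair, not the error of the continuum model. This pair's own move of the gap, 0.8 kcal/mol, lies beyond the 0.7 kcal/mol of eight in ten; and the order stands: the lower barrier is the trifluoromethyl member's in the gas phase and in the conductor-like model of toluene.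

How often such an estimate holds was counted on some computed cases of the class; for further cases it may hold less often.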